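Two small molecules meet here. The aldehyde `C[CH:1]=[O:8]` carries a methyl group and a hydrogen on its carbonyl carbon C1, which is double-bonded to O8. The alkene `N/[CH:2]=[CH:7]\N` has an amino group on each of its two carbons, C2 and C7. The product `C[C@@H:1]1[O:8][C@H:2](N)[C@@H:7]1N` is a ring of four atoms, made of C1, O8, C2 and C7, with the methyl group still on C1 and the two amino groups still on C2 and C7.

Which bonds must change can be read from the drawings. C1-C7 forms and O8-C2 forms. C1-O8 drops to a single bond, and C7-C2 drops to a single bond. The reacting atoms make up a four-membered ring at the transition state.

What would one expect from the structures alone? The forecaster reasoned that a perfectly even closure of such a ring would be unavailable and that the reaction would have to rely on the polarity of the two partners. It reasoned that the nitrogen lone pairs would push electron density onto the alkene carbons, so that C7 should attack C1. The forecaster pictured positive charge gathering on C2 next to its amino group, while negative charge would gather on O8. Only then, the forecaster thought, would O8 swing over to C2. It therefore expected a single transition state on a path in two stages, and it expected that transition state to be central. The forecaster argued that the gas phase would offer no help to separated charges and that the small ring would be costly, so it expected a barrier neither small nor extreme.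

Before the path is followed, two conventions are needed. On energies: unless something else is named, an energy here is an electronic energy at B3LYP-D3(BJ)/def2-SVP in the gas phase, and a barrier is counted from the complex of the two partners. On the bonds: the bond orders are of Wiberg's kind, in the IAO basis.

Where do the two new contacts stand on the way up? The carbon-carbon and the oxygen-carbon distances are the things to look at: 24% into the stretch of the path in which the bonds change, the electronic energy at B3LYP-D3(BJ)/def2-SVP in the gas phase stands at 21.1 kcal/mol above the complex of the two partners; C1-C7 is 2.09 Å long (bond order 0.27), O8-C2 is 2.84 Å long (0.06).

How high is the top? The calculation gives a barrier of 36.4 kcal/mol in electronic energy above the complex of the two partners at B3LYP-D3(BJ)/def2-SVP in the gas phase. On the same geometries it gives a barrier of 33.8 kcal/mol in electronic energy above the complex of the two partners at ωB97M-V/def2-TZVP//B3LYP-D3(BJ)/def2-SVP in the gas phase. On the height: the blind forecast of 25.0 kcal/mol for the barrier in electronic energy above the complex of the two partners at B3LYP-D3(BJ)/def2-SVP in the gas phase came out 11.4 kcal/mol too low.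

Where on the path does that top lie? On the position: the blind forecast that the transition state would be central holds: judged by how far the bond changes have come, the transition state is central.

What remains to be looked at is the ring closure at oxygen, near the product end of the stretch: 99% into the stretch of the path in which the bonds change, the electronic energy at B3LYP-D3(BJ)/def2-SVP in the gas phase stands at 10.6 kcal/mol above the complex of the two partners; C1-C7 is 1.53 Å long (bond order 0.96), O8-C2 is 1.61 Å long (0.77).

Do the two new bonds change one after the other? On the sequence: the blind forecast that C1-C7 would change before O8-C2 along the path holds: along the path O8-C2 lags behind C1-C7.

Does the path break into separate parts? On its shape: the forecast that the path would run in two stages does not hold: the path has a single stage.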